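The bonds to make and to break go by the atom labels in the drawing: `C[C:3]#[N+:9][O-:2].N#CC[N:4]=[CH2:7]>>C[C:3]1=[N:9][O:2][CH2:7][N:4]1CC#N`. As drawn, from left to right, this step is a 1,3-dipolar cycloaddition of a nitrile oxide to an imine. C3-N4 and O2-C7 are the two new bonds on the product side. No bond is lost outright: C3-N9 drops from a triple to a double bond, and N4-C7 drops to a single bond. The nitrile oxide `C[C:3]#[N+:9][O-:2]` carries a methyl group on C3, and its N9 holds a formal positive charge next to the formal negative charge on O2. The imine `[CH2:7]=[N:4]CC#N` has a methylene end at C7, with two hydrogens, and a cyanomethyl group on N4. The product `C[C:3]1=[N:9][O:2][CH2:7][N:4]1CC#N` is one neutral molecule with a five-membered ring, which runs C3, N9, O2, C7, N4 and back to C3. N4 is now bonded to three carbon atoms, and C3 to two nitrogen atoms. The energies are electronic, in the gas phase; the geometries come from B3LYP-D3(BJ)/def2-SVP and stay the same at both levels; a reaction energy is the difference between the separate, relaxed molecules of the two sides. This step's reaction energy is -41.2 kcal/mol at B3LYP-D3(BJ)/def2-SVP and -45.9 kcal/mol at ωB97M-V/def2-TZVP; the shift is -4.7 kcal/mol. In this class, with 74 steps counted, the same change of level shifts the reaction energy by -4.7 kcal/mol in the median, by -6.1 kcal/mol to -3.9 kcal/mol in eight of ten; this step, one of those counted, lies inside that span. With a further step of this class in hand, take 4.7 kcal/mol off its reaction energy at B3LYP-D3(BJ)/def2-SVP to estimate the one at ωB97M-V/def2-TZVP, usually to within 1.4 kcal/mol, that span's farthest reach from its median; it is the shift's spread that the margin measures: how near either level comes to the true value is another matter. Worked on this step, -41.2 kcal/mol less 4.7 kcal/mol makes -45.9 kcal/mol: the value at ωB97M-V/def2-TZVP, to the tenth.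

How often such an estimate holds was counted on some computed cases of the class; for further cases it may hold less often.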